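How high is the barrier for the step `C[C:3](=[CH2:5])[O:9][CH2:6]/[CH:1]=[CH:8]/c1ccccc1Cl>>C[C:3]([CH2:5][C@@H:8](c1ccccc1Cl)[CH:1]=[CH2:6])=[O:9]`, and what does its transition state look like?

The forecaster pictured six atoms in a cyclic array as soon as it saw these structures. Let us follow that thought slowly, and start with what the drawing itself tells you. On the left, C3 carries a methyl group, a double bond to C5 and a single bond to O9. O9 is joined to C6, C6 to C1, and C1 by a double bond to C8, which bears the chlorine-substituted aryl ring. Walk along that chain and you meet C5, C3, O9, C6, C1 and C8. The drawing on the right joins the two ends of the chain: C5-C8 forms and O9-C6 breaks. C3-O9 rises to a double bond, and so does C6-C1, while C5-C3 drops to a single bond, and so does C1-C8.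

The step drawn here, read from left to right, is a Claisen-type [3,3]-sigmatropic rearrangement of an allyl vinyl or allyl aryl ether, sulfide or amine.

The path you are asking about runs through a boat: at the saddle point, the six atoms of the ring lie roughly as in the boat form of cyclohexane, not as in its chair form.

Now put yourself in the forecaster's place, with no numbers at hand. The forecaster reasoned that the methyl group on C3 should ease the climb slightly, because the new carbonyl would be a ketone. The forecaster argued that a boat would pay for eclipsing and for poorer orbital alignment across the loop. It concluded that the barrier should stand above what a chair would demand. The forecaster reasoned that the aryl ring on C8 would matter more, because positive charge developing on the allyl fragment would be benzylic. It reasoned that this group should make the transition state loosely bound. The forecaster judged that C5-C8 should be long at the transition state, and that O9-C6 should be stretched. The forecaster concluded that both bonds would be partly made or broken, so that neither bonding pattern should dominate. It concluded that the transition state should sit near the middle of the path.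

With that reasoning laid out, we can turn to the calculation, one item at a time. Take the new bond. The optimised structures have C5-C8 measuring 1.56 Å at the product end of the path and C5-C8 measuring 2.45 Å at the transition state. The forecast of 2.35 Å for C5-C8 was 0.10 Å too short, which counts as a hit.

Now the bond that has to go. The calculation starts it with O9-C6 measuring 1.42 Å at the reactant end of the path and carries it to O9-C6 measuring 2.01 Å at the transition state. The forecast of 1.97 Å for O9-C6 was 0.04 Å too short, which counts as a hit.

Next question: how far has each change come at the saddle point? By bond order is meant the Wiberg bond order in the IAO basis, by charge the IAO charge, at B3LYP-D3(BJ)/def2-SVP. The two bonds in question carry a C5-C8 bond order of 0.27 at the transition state and an O9-C6 bond order of 0.36. Around the ring the calculation has a C3-O9 bond order of 1.39 and a C6-C1 bond order of 1.45. The remaining pair shows a C5-C3 bond order of 1.47 and a C1-C8 bond order of 1.44. Expressed as progress, C5-C8 has made 28% of its change in bond order, while O9-C6 has made 62% of its change in bond order. The two forming and breaking bonds have made 45% of their change in bond order on average, and the calculation reports a synchronicity of 0.62 at the transition state. The blind forecast that the transition state would be central holds: this is a central transition state. The path has a single stage, and along the path O9-C6 changes before C5-C8.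

That leaves the height you asked about. For this part of the answer, energies are given in free energy (harmonic, 1 atm) at B3LYP-D3(BJ)/def2-TZVP//B3LYP-D3(BJ)/def2-SVP in the gas phase and a barrier is counted from the minimum at the reactant end of the path, unless something else is named. The step as a whole comes out with a reaction energy that comes to -13.5 kcal/mol between the minima at the two ends of the path, in free energy (harmonic, 1 atm) at B3LYP-D3(BJ)/def2-TZVP//B3LYP-D3(BJ)/def2-SVP in the gas phase. Level after level on the same structures (the saddle point and the minima on both sides, from B3LYP-D3(BJ)/def2-SVP), the barrier in free energy (harmonic, 1 atm) above the minimum at the reactant end of the path in the gas phase reads 27.0 kcal/mol at B3LYP-D3(BJ)/def2-SVP, 34.3 kcal/mol at M06-2X/6-311+G(d,p), 35.5 kcal/mol at M06-2X/def2-TZVP, 35.0 kcal/mol at ωB97X-D/def2-SVP and 25.7 kcal/mol at B3LYP-D3(BJ)/def2-TZVP. The blind forecast of 32.0 kcal/mol for the barrier in free energy (harmonic, 1 atm) above the minimum at the reactant end of the path at B3LYP-D3(BJ)/def2-TZVP//B3LYP-D3(BJ)/def2-SVP in the gas phase was 6.3 kcal/mol too high.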